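`C[Si](C)(C)/[C:3](=[C:6](\C)[N-:4][N+:8]#[C:2]C)[CH3:9]`

On C3 of the reactant stand a trimethylsilyl group and the methyl carbon C9, and a double bond joins C3 to C6, which carries a methyl group of its own and the nitrogen N4; N4 is bound to N8, a triple bond joins N8 to C2, and C2 bears one methyl group: `C[Si](C)(C)/[C:3](=[C:6](\C)[N-:4][N+:8]#[C:2]C)[CH3:9]>>C[Si](C)(C)[C:3](/[C:6](C)=[N:4]\[N:8]=[CH:2]\C)=[CH2:9]`. The step drawn here, read from left to right, is a [1,6] shift of hydrogen from a methyl group, cis to the dipole on the far carbon of the vinyl group, to the nitrile carbon of an N-vinyl nitrile imine, giving an azine. This shift is one of two rival steps of this nitrile imine, and this calculation does not show it to beat the other, ring closure to a 4H-pyrazole. The reactant is a neutral molecule with two formal charges, minus on N4 and plus on N8. The product is an azine with no formal charges, and its backbone runs through C9, C3, C6, N4, N8 and C2. On the product side C2-H9 is the new bond, and C9-H9 is gone: H9 passes from C9 to C2. C9 bears three hydrogens in the reactant and two in the product, where it is a terminal methylene group. C2 bears no hydrogen in the reactant; in the product H9 stands on it beside the methyl group. C3-C9 rises to a double bond, and C3-C6 drops to a single bond. C6-N4 rises to a double bond. N8-C2, drawn triple in the reactant, is drawn double in the product. Each reaction energy is taken between the reactant and the product, each at its lowest located minimum; all energies are electronic energies in the gas phase; one set of geometries, optimised at B3LYP-D3(BJ)/def2-SVP, serves both levels. At B3LYP-D3(BJ)/def2-SVP this step's reaction energy is -23.5 kcal/mol; at ωB97M-V/def2-TZVP it is -31.9 kcal/mol: the reaction energy shifts by -8.4 kcal/mol. Among the 99 steps counted for this class, the shift has its median at -7.2 kcal/mol; -8.6 kcal/mol to -5.9 kcal/mol holds eight of ten; this step is not among those counted; it lies inside that span. Given a further step of the class, the estimate of the reaction energy at ωB97M-V/def2-TZVP is the value at B3LYP-D3(BJ)/def2-SVP less 7.2 kcal/mol, usually to within 1.4 kcal/mol, as far as that span reaches from the median; the margin is on the shift between the two levels alone, not on how accurate either level is. For this step the rule yields -23.5 kcal/mol less 7.2 kcal/mol, that is -30.7 kcal/mol; at ωB97M-V/def2-TZVP the calculation gives -31.9 kcal/mol, a gap of 1.2 kcal/mol, inside the margin; without the median shift the two values lie 8.4 kcal/mol apart.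

How often such an estimate holds was counted on some computed cases of the class; for further cases it may hold less often.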